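Notes on the drawing: `C[N:1]([C:3](c1cccc(Cl)c1)=[O:2])[SiH:8](C)C>>C/[N:1]=[C:3](\c1cccc(Cl)c1)[O:2][SiH:8](C)C`. N1 carries three groups: a methyl group, the dimethylsilyl group through Si8, and the carbonyl carbon C3. Si8 has two methyl groups and one hydrogen besides its bond to N1. C3 is bonded to N1 and doubly to the oxygen O2, and its third neighbour is a benzene ring with a chlorine meta to the ring carbon attached to C3. O2 has no neighbour but C3, and three bonds separate it from Si8 along the chain through C3 and N1. The reactant is a tertiary amide with silicon on its nitrogen. In this step the silyl group moves across C3 from N1 to O2: Si8-N1 breaks, Si8-O2 forms, N1-C3 rises to a double bond and C3-O2 drops to a single bond. In the product N1 bears its methyl group and that double bond and nothing else, and O2 links C3 to Si8.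

For this reaction's class there is a card (the numbers of one class's reactions, counted together), made from 31 reactions that we computed ourselves; as drawn, each is a 1,3-shift of a silyl group from nitrogen to oxygen; without exception they start from a carboxamide with a silyl group on nitrogen; each holds 12 to 18 non-hydrogen atoms in all. A barrier counts from the minimum at the reactant end of the path; all energies are electronic, at ωB97M-V/def2-TZVP//B3LYP-D3(BJ)/def2-SVP in the gas phase. The card's barriers: median 18.5 kcal/mol; eight in ten from 12.9 kcal/mol to 20.1 kcal/mol. Estimating each member by the median of all the others gives a mean absolute error of 2.6 kcal/mol, and 55% of the members come out within two kcal/mol. The card's estimate for this reaction, made without it, comes to 18.5 kcal/mol. This reaction's calculated barrier is 12.9 kcal/mol. Against the card's middle eight tenths this barrier lies at the span's lower edge, within 0.1 kcal/mol of that end. The estimate came out 5.6 kcal/mol too high, a miss larger than the card's mean error of 2.6 kcal/mol. At the saddle point, for Si8-O2 the card's middle eight tenths run from 1.99 Å to 2.06 Å, the card's estimate is 2.04 Å, the calculated length 1.99 Å; for Si8-N1 the card's middle eight tenths run from 2.02 Å to 2.11 Å, the card's estimate is 2.09 Å, the calculated length 2.01 Å.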